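The bonds to be made and broken are read from the labels of `C[C:5]#[N+:7][O-:8].C/[CH:6]=[CH:2]\Cl>>C[C:5]1=[N:7][O:8][C@H:2](Cl)[C@@H:6]1C`. The step drawn here, read from left to right, is a 1,3-dipolar cycloaddition of a nitrile oxide to an alkene.

Two bonds have to be made, C5-C6 and O8-C2, and no connection between two atoms is lost. The nitrile oxide `C[C:5]#[N+:7][O-:8]` holds a chain of three atoms, C5, N7 and O8, with a methyl group on C5. C5 is triply bonded to N7, and N7 is singly bonded to O8. As drawn, N7 bears a formal positive charge and O8 a formal negative charge, and the molecule as a whole is neutral. The alkene `C/[CH:6]=[CH:2]\Cl` supplies C6 and C2, joined by a double bond. C6 bears a methyl group and one hydrogen, and C2 bears a chlorine and one hydrogen. As drawn, the methyl group and the chlorine lie on the same side of that double bond. The two ends of the chain each bond to one alkene carbon: C5 to C6, the carbon with the methyl group, and O8 to C2, the carbon with the chlorine. C5-N7 drops to a double bond, and C6-C2 drops to a single bond.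

The product `C[C:5]1=[N:7][O:8][C@H:2](Cl)[C@@H:6]1C` is a ring of five atoms, closed by the new bonds C5-C6 and O8-C2. In it, N7 and O8 bear no formal charge, C5 bears its methyl group and a double bond to N7, C6 bears a methyl group and one hydrogen, and C2 bears the chlorine, one hydrogen and O8. C2 and C6 are both stereocentres as drawn.

Both barriers count from the separated molecules, at B3LYP-D3(BJ)/def2-SVP in the gas phase, with geometries and harmonic frequencies of that level; in this class two molecules meet at the saddle point. Added here is the change in zero-point energy, the energy that a molecule's vibrations keep even at absolute zero. The barrier goes from 12.8 kcal/mol in electronic energy to 13.8 kcal/mol with zero-point energy: by +1.0 kcal/mol. In the 1,460 reactions counted for this class the median correction is +0.8 kcal/mol, four in five from +0.2 kcal/mol to +1.2 kcal/mol. Adding 0.8 kcal/mol to the electronic barrier of each of these reactions gave the one with zero-point energy to within 0.6 kcal/mol in at least four cases in five: the margin to keep. Here: 12.8 kcal/mol plus 0.8 kcal/mol makes 13.6 kcal/mol, against 13.8 kcal/mol computed: 0.2 kcal/mol apart, inside the margin.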